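`C[C:5]#[N+:7][O-:8].COC(=O)[C:1](OC(C)=O)=[CH2:2]`

A ring of five atoms is the place to look: C5, N7 and O8 from one molecule, C1 and C2 from the other. The whole reaction, for reference: `C[C:5]#[N+:7][O-:8].COC(=O)[C:1](OC(C)=O)=[CH2:2]>>COC(=O)[C@@:1]1(OC(C)=O)[C:5](C)=[N:7][O:8][CH2:2]1`.

The first molecule is `C[C:5]#[N+:7][O-:8]`, a chain of three heavy atoms with a methyl group at one end. C5 is triple-bonded to N7, and N7 is singly bonded to O8, with a formal plus charge on N7 and a formal minus charge on O8. C5 carries the methyl group and nothing else.

The second molecule is `COC(=O)[C:1](OC(C)=O)=[CH2:2]`. Its double bond runs between C1 and C2. C2 is a methylene end with two hydrogens. C1 bears two groups: a methyl ester, attached through its carbonyl carbon, and an acetoxy group, attached through its oxygen.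

Now the changes at these atoms. C5-C1 forms and O8-C2 forms, in the same step. C5-N7 drops to a double bond, and C1-C2 drops to a single bond. Nothing leaves: every atom of both molecules is still there at the end.

The product is `COC(=O)[C@@:1]1(OC(C)=O)[C:5](C)=[N:7][O:8][CH2:2]1`, one molecule with a five-membered ring of three carbons, one nitrogen and one oxygen. Going round the ring: C1, C5, N7, O8, C2, and back to C1. The methyl group stays on C5. The ester and the acetoxy group both stay on C1, now a saturated ring carbon with four different neighbours and the one stereocentre drawn. C2 is the ring methylene between C1 and O8, still with its two hydrogens. The formal charges on N7 and O8 are gone.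

As drawn, this reaction is a 1,3-dipolar cycloaddition of a nitrile oxide to an alkene; a card of that class is counted over 48 such reactions that we have computed ourselves, each with a path that joins its two ends; all of them are computed here along the path that bonds the substituted carbon of the alkene to the carbon end of the dipole, pair a nitrile oxide with a 1,1-disubstituted alkene, and vary in the group on the nitrile oxide's carbon and in the group on the acrylate carbon that bears the ester. Energies are electronic energies at ωB97M-V/def2-TZVP//B3LYP-D3(BJ)/def2-SVP in the gas phase; a barrier counts from the separated molecules. The card's median barrier is 11.9 kcal/mol, and eight of ten of its barriers lie between 9.2 kcal/mol and 14.7 kcal/mol. How far such an estimate carries, the members show: left out in turn and given the median of the others, they are missed by 1.8 kcal/mol on the mean; for 58% of them the estimate lies within two kcal/mol. For this reaction the estimate, the median of the other members, is 11.9 kcal/mol. Calculated, the barrier is 11.8 kcal/mol. Against the card's middle eight tenths this barrier lies inside the span. At 0.1 kcal/mol too high, the estimate's miss is smaller than the card's mean error of 1.8 kcal/mol. At the saddle point, for C5-C1 eight of ten of the card's reactions have 2.20 Å to 2.29 Å, the card estimates 2.24 Å, and the calculation gives 2.21 Å; for O8-C2 eight of ten of the card's reactions have 2.11 Å to 2.25 Å, the card estimates 2.20 Å, and the calculation gives 2.14 Å. Judged by how far the bond changes have come, the transition state is early.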